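In the reaction `O=[c:5]1[o:4][c:6](-c2ccc(C(F)(F)F)cc2)[n:3][n:1]1C1CC1>>O=[C:5]=[O:4].FC(F)(F)c1ccc([C:6]#[N+:3][N-:1]C2CC2)cc1`, C6 bears an aryl ring with a trifluoromethyl group, N1 bears a cyclopropyl group, and C5 carries the carbonyl oxygen outside the ring. O4 links C5 to C6, and N3 links C6 to N1. The step drawn here, read from left to right, is a loss of carbon dioxide from a 1,3,4-oxadiazol-2(3H)-one to a nitrile imine. Two bonds break, C6-O4 and N1-C5, and C5-O4 rises to a double bond. C6-N3 is drawn as a triple bond in the product.

The forecaster reasoned that the great stability of carbon dioxide would be largely offset by destroying the stabilization of the ring and by creating a high-energy dipole. The forecaster argued that electronic energy would leave out the entropic gain of the fragmentation. The forecaster expected the step to be clearly uphill on these terms. The forecaster expected a barrier above the reaction energy, since two ring bonds would have to stretch at once. It also judged that the electron-poor aryl group would do little to lower that barrier.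

In what follows, unless the sentence names something else, read every energy as electronic energy at ωB97M-V/def2-TZVP on geometries from B3LYP-D3(BJ)/def2-SVP in the gas phase and every barrier as measured from the reactant at its lowest located minimum. The calculation gives the saddle point a 62.7 kcal/mol barrier above the reactant at its lowest located minimum, in electronic energy at ωB97M-V/def2-TZVP//B3LYP-D3(BJ)/def2-SVP in the gas phase. The blind forecast of 41.0 kcal/mol for the barrier in electronic energy above the reactant at its lowest located minimum at ωB97M-V/def2-TZVP//B3LYP-D3(BJ)/def2-SVP in the gas phase lies 21.7 kcal/mol under the calculated value.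

The kind of energy comes next. Zero-point energy is the vibrational energy that every molecule retains in its lowest vibrational state. That correction yields a 59.4 kcal/mol barrier above the reactant at its lowest located minimum, in electronic energy with zero-point energy at ωB97M-V/def2-TZVP//B3LYP-D3(BJ)/def2-SVP in the gas phase. The enthalpy count gives a 60.2 kcal/mol barrier above the reactant at its lowest located minimum, in enthalpy at ωB97M-V/def2-TZVP//B3LYP-D3(BJ)/def2-SVP in the gas phase. The harmonic treatment of the vibrations brings a 57.7 kcal/mol barrier above the reactant at its lowest located minimum, in free energy (harmonic, 1 atm) at ωB97M-V/def2-TZVP//B3LYP-D3(BJ)/def2-SVP in the gas phase. Treating the low modes after Grimme yields a 58.4 kcal/mol barrier above the reactant at its lowest located minimum, in free energy (low modes after Grimme, 1 atm) at ωB97M-V/def2-TZVP//B3LYP-D3(BJ)/def2-SVP in the gas phase. Going from electronic energy to free energy (low modes after Grimme, 1 atm) at B3LYP-D3(BJ)/def2-SVP in the gas phase lowers the barrier, counted from the reactant at its lowest located minimum, by 4.3 kcal/mol. With the standard state changed, the harmonic treatment has a 57.7 kcal/mol barrier above the reactant at its lowest located minimum, in free energy (harmonic, 1 M) at ωB97M-V/def2-TZVP//B3LYP-D3(BJ)/def2-SVP in the gas phase. The low-mode treatment then has a 58.4 kcal/mol barrier above the reactant at its lowest located minimum, in free energy (low modes after Grimme, 1 M) at ωB97M-V/def2-TZVP//B3LYP-D3(BJ)/def2-SVP in the gas phase.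

The starting point of the count is a separate choice. Counting from the minimum at the reactant end of the path, the electronic climb stands as a 62.7 kcal/mol barrier above the minimum at the reactant end of the path, in electronic energy at ωB97M-V/def2-TZVP//B3LYP-D3(BJ)/def2-SVP in the gas phase.

The path ends with a reaction energy that comes to 47.5 kcal/mol between the minima at the two ends of the path, in electronic energy at ωB97M-V/def2-TZVP//B3LYP-D3(BJ)/def2-SVP in the gas phase. The same path also carries a reaction energy that comes to 41.2 kcal/mol between the minima at the two ends of the path, in electronic energy at B3LYP-D3(BJ)/def2-SVP in the gas phase. The two products give a reaction energy that comes to 51.6 kcal/mol between the separate, relaxed molecules of the two sides, in electronic energy at ωB97M-V/def2-TZVP//B3LYP-D3(BJ)/def2-SVP in the gas phase. Concerning the energy of the whole step, the blind forecast of 24.0 kcal/mol for the reaction energy in electronic energy between the separate, relaxed molecules of the two sides at ωB97M-V/def2-TZVP//B3LYP-D3(BJ)/def2-SVP in the gas phase lies 27.6 kcal/mol under the calculated value.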